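`C[C:4]1=[N+:6]([O-:3])CCC1.C/[CH:9]=[CH:7]\[N+](=O)[O-]`

Two new bonds have to be made, C4-C9 and O3-C7, in the reaction we have on the board: `C[C:4]1=[N+:6]([O-:3])CCC1.C/[CH:9]=[CH:7]\[N+](=O)[O-]>>C[C@@:4]12CCC[N:6]1[O:3][C@@H:7]([N+](=O)[O-])[C@H:9]2C`. The step drawn here, read from left to right, is a 1,3-dipolar cycloaddition of a nitrone to an alkene.

Let us read the drawing slowly. On the left stands a five-membered ring: C4 and N6 are joined by a double bond, and three methylene groups link N6 back to C4. C4 carries a methyl group, and N6 carries O3. The formal positive charge stands on N6, the formal negative charge on O3. Beside this ring we have the alkene, with C9 and C7 joined by the double bond. C9 bears a methyl group and C7 bears the nitro group.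

On the right, C4 is bound to C9 and O3 is bound to C7. The ring partner brings C4, N6 and O3 to a new five-membered ring, and the alkene brings C9 and C7. This new ring shares C4-N6 with the old one. C4-N6 drops to a single bond. C9-C7 drops to a single bond as well. The formal charges on N6 and O3 are gone, and C4, C7 and C9 are stereocentres as drawn. The transition state we follow is exo, and its reacting atoms form a ring of five atoms.

Now we walk the path from the reactant end, and we take each open matter where the path reaches it. We need energies for this walk. What follows is electronic energy at B3LYP-D3(BJ)/def2-SVP in the gas phase, with each barrier counted from the complex of the two partners, wherever nothing else is named. We also need a measure of bond progress. The bond orders are of Wiberg's kind, in the IAO basis.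

On the board we mark C4 and C9, then O3 and C7. Once 3% of the stretch of the path in which the bonds change lies behind, the electronic energy at B3LYP-D3(BJ)/def2-SVP in the gas phase has come to 5.4 kcal/mol above the complex of the two partners; C4-C9 measures 2.64 Å (bond order 0.07), O3-C7 measures 2.48 Å (0.07).

Where does the transition state lie? The transition state comes at 46% of the stretch of the path in which the bonds change. Early or late is judged here by the bond orders: on average the two forming bonds have come 41% of their way at the transition state (early under 40%, late over 60%), which makes it central; the place on the way, in per cent of the stretch, is a second measure.

How high is this saddle point? The calculation gives a barrier of 16.1 kcal/mol in electronic energy above the complex of the two partners at B3LYP-D3(BJ)/def2-SVP in the gas phase. Beside it we set a barrier of 19.5 kcal/mol in electronic energy above the complex of the two partners at ωB97M-V/def2-TZVP//B3LYP-D3(BJ)/def2-SVP in the gas phase.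

At the saddle point, which has come further, C4-C9 or O3-C7? At the transition state, C4-C9 is further along than O3-C7.

Do the two bonds change together or one after the other? Along the path O3-C7 lags behind C4-C9. C4-C9 is half changed at 46% of the stretch of the path in which the bonds change, and O3-C7 is half changed at 62% of that stretch. The path has a single stage.

We go back to C4-C9 and O3-C7 once more, on the far side of the saddle point. Once 98% of the stretch of the path in which the bonds change lies behind, the electronic energy at B3LYP-D3(BJ)/def2-SVP in the gas phase has come to 10.7 kcal/mol below the complex of the two partners; C4-C9 measures 1.58 Å (bond order 0.93), O3-C7 measures 1.46 Å (0.95).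

From the point at 98% of that stretch the energy has 7.7 kcal/mol yet to fall to the minimum at the product end of the path. For the whole step the calculation finds a reaction energy of -18.4 kcal/mol in electronic energy between the minima at the two ends of the path at B3LYP-D3(BJ)/def2-SVP in the gas phase.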